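`CCC[C:8]#[N+:6][CH-:5][C:9]1=[C:2]([CH3:3])CCC1>>CCC/[CH:8]=[N:6]/[CH:5]=[C:9]1/CCC[C:2]1=[CH2:3]`

`FC(F)(F)[C:8]#[N+:6][CH-:5][C:9]1=[C:2]([CH3:3])CCC1>>FC(F)(F)/[CH:8]=[N:6]/[CH:5]=[C:9]1/CCC[C:2]1=[CH2:3]`

The two reactions drawn here belong to one class: read from left to right, each is a [1,6] shift of hydrogen from a methyl group, cis to the dipole on the far carbon of the vinyl group, to the nitrile carbon of a C-vinyl nitrile ylide, giving a 2-azatriene.

The reacting framework is common to both reactions, and only one substituent separates them. In the propyl member and the trifluoromethyl member alike, the reactant is a nitrile ylide built on the chain C8, N6, C5, with a formal positive charge on N6 and a formal negative charge on C5. C5 is attached to C9, and the C2-C9 bond is drawn double. Each reactant contains a five-membered ring of carbon atoms. C9 and C2 are neighbouring members of that ring, and C2 bears the methyl group C3, which holds H3. In each reaction, the H3-C3 bond breaks and the H3-C8 bond forms. In the same step, C3-C2 rises to a double bond, C9-C5 rises to a double bond, C2-C9 drops to a single bond, and N6-C8 drops from a triple to a double bond. The one group that is changed stands on C8: a propyl group in the propyl member, a trifluoromethyl group in the trifluoromethyl member. It therefore sits directly on an atom of the forming H3-C8 bond. Each product is uncharged, with an imine carbon C8 bearing the former H3 and the changed group, and an exocyclic methylene end, C3, on the ring.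

For either member a barrier is the height above the reactant at its lowest located minimum; at 1.0 kcal/mol or less a gap counts as too close to call; the kind of energy and the medium stay the same throughout: electronic energy, in the gas phase; no structure is optimised anew for either level: the geometries are those of B3LYP-D3(BJ)/def2-SVP.

The propyl member's barrier stands at 18.0 kcal/mol and the trifluoromethyl member's at 20.6 kcal/mol at M06-2X/def2-TZVP: the two lie 2.6 kcal/mol apart, and the propyl member has the lower barrier.

At ωB97M-V/def2-TZVP, the propyl member has a barrier of 17.0 kcal/mol and the trifluoromethyl member one of 19.9 kcal/mol: the two lie 2.9 kcal/mol apart, and the propyl member has the lower barrier.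

From M06-2X/def2-TZVP to ωB97M-V/def2-TZVP the propyl member's barrier moves by -1.0 kcal/mol and the trifluoromethyl member's by -0.7 kcal/mol: the gap (the trifluoromethyl member's barrier less the propyl member's) goes from +2.6 kcal/mol to +2.9 kcal/mol and so moves by 0.3 kcal/mol.

Over 123 counted pairs, made of 113 reactions of this class, a barrier's move has a median size of 0.9 kcal/mol, a gap's move one of 0.1 kcal/mol, and eight of ten gaps move by no more than 0.4 kcal/mol; of the 40 pairs with a called gap at M06-2X/def2-TZVP the order is the same at ωB97M-V/def2-TZVP for 38, the other way round for none and too close to call for 2; this pair is among those counted.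

When a further pair of the class is taken up, what the gap is at M06-2X/def2-TZVP serves as the estimate at ωB97M-V/def2-TZVP, and eight of ten stay within 0.4 kcal/mol of that; against a gap's 0.1 kcal/mol, a barrier's own median move is 0.9 kcal/mol: twice as much or more; none of these numbers says how accurate either level is.

This pair's own move of the gap, 0.3 kcal/mol, lies within the 0.4 kcal/mol that covers eight cases of ten; the pair's order holds: the propyl member has the lower barrier at M06-2X/def2-TZVP and at ωB97M-V/def2-TZVP.

How often such an estimate holds was counted on some computed cases of the class; for further cases it may hold less often.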